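Start with the bonds, and read them off `CC1(c2ccco2)C[C:3](=[O+:1][O-:2])C1>>CC1(c2ccco2)C[C:3]2(C1)[O:1][O:2]2`: C3-O2 forms, and C3-O1 drops to a single bond. What else do you see on the left? C3 carries O1, O1 carries O2, and the formal charges stand on those two oxygens, plus on O1 and minus on O2. On the right the charges are gone, and C3, O1 and O2 make a three-membered ring. C3 also belongs to the four-membered carbon ring, and the two rings share that atom. The methyl group and the furan ring stand on the carbon across from C3, and they are drawn alike on both sides.

The step drawn here, read from left to right, is a closure of a carbonyl oxide to a dioxirane.

Does anything break? O1 and O2 stay bonded on both sides of the arrow, and you can follow the whole step as one new bond and one bond order changing at C3.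

The saddle point and the minima on both sides were optimised at B3LYP-D3(BJ)/def2-SVP in the gas phase, and every other level here is a single point on those structures. Two questions are open. How high is the barrier at each level? And how far apart do those values lie?

One convention comes before any number: unless the sentence names something else, read every energy as electronic energy at B3LYP-D3(BJ)/def2-SVP in the gas phase and every barrier as measured from the reactant at its lowest located minimum.

The starting value for closing the ring is a barrier of 20.8 kcal/mol at B3LYP-D3(BJ)/def2-SVP in the gas phase, in electronic energy, above the reactant at its lowest located minimum. Now take the single points one at a time. The first keeps the name of the optimising method and takes another basis set, and there you find a barrier of 20.1 kcal/mol at B3LYP-D3(BJ)/def2-TZVP//B3LYP-D3(BJ)/def2-SVP in the gas phase, in electronic energy, above the reactant at its lowest located minimum. Next comes a barrier of 20.5 kcal/mol at M06-2X/6-31G(d)//B3LYP-D3(BJ)/def2-SVP in the gas phase, in electronic energy, above the reactant at its lowest located minimum. The remaining level yields a barrier of 21.0 kcal/mol at PBE0-D3(BJ)/def2-TZVP//B3LYP-D3(BJ)/def2-SVP in the gas phase, in electronic energy, above the reactant at its lowest located minimum.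

What about the energy of the whole step, from open form to closed ring? Here you begin with a reaction energy of -21.9 kcal/mol at B3LYP-D3(BJ)/def2-SVP in the gas phase, in electronic energy, between the reactant and the product, each at its lowest located minimum. The single point with the other basis set yields a reaction energy of -19.4 kcal/mol at B3LYP-D3(BJ)/def2-TZVP//B3LYP-D3(BJ)/def2-SVP in the gas phase, in electronic energy, between the reactant and the product, each at its lowest located minimum. Then you have a reaction energy of -29.9 kcal/mol at M06-2X/6-31G(d)//B3LYP-D3(BJ)/def2-SVP in the gas phase, in electronic energy, between the reactant and the product, each at its lowest located minimum. The remaining level yields a reaction energy of -23.6 kcal/mol at PBE0-D3(BJ)/def2-TZVP//B3LYP-D3(BJ)/def2-SVP in the gas phase, in electronic energy, between the reactant and the product, each at its lowest located minimum.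

Now return to the barriers, and set each one beside the value from the optimising level, in the same order as before.

Going from B3LYP-D3(BJ)/def2-SVP to B3LYP-D3(BJ)/def2-TZVP//B3LYP-D3(BJ)/def2-SVP, in electronic energy in the gas phase, moves the barrier, counted from the reactant at its lowest located minimum, by 0.7 kcal/mol: the two values count as about the same.

For the second single point, going from B3LYP-D3(BJ)/def2-SVP to M06-2X/6-31G(d)//B3LYP-D3(BJ)/def2-SVP, in electronic energy in the gas phase, moves the barrier, counted from the reactant at its lowest located minimum, by 0.3 kcal/mol: the two values count as about the same.

And for the third, going from B3LYP-D3(BJ)/def2-SVP to PBE0-D3(BJ)/def2-TZVP//B3LYP-D3(BJ)/def2-SVP, in electronic energy in the gas phase, moves the barrier, counted from the reactant at its lowest located minimum, by 0.2 kcal/mol: the two values count as about the same.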